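The bonds that have to be made in `CCC[C:1]#[N+:4][S-:8].C[C:3](C=O)=[CH2:2]>>CCC[C:1]1=[N:4][S:8][C@@:3](C)(C=O)[CH2:2]1` are C1-C2 and S8-C3, and no bond is severed outright: C1-N4 and C2-C3 each remain as bonds of reduced order. The step drawn here, read from left to right, is a 1,3-dipolar cycloaddition of a nitrile sulfide to an alkene. The nitrile sulfide, `CCC[C:1]#[N+:4][S-:8]`, offers three reacting atoms in an open chain. C1 carries a propyl group and is joined to N4 by a triple bond. N4 bears a formal positive charge and is singly bonded to S8, which bears a formal negative charge and carries no further substituent. The alkene, `[CH2:2]=[C:3](C)C=O`, has its double bond between C2 and C3. C2 is a methylene end with two hydrogens, and C3 bears a methyl group and a formyl group. The carbon and the oxygen of the formyl group carry no label, and no bond of theirs changes in this step. Neither alkene carbon carries a formal charge as drawn. The two ends of the three-atom chain, C1 and S8, are the atoms that take up the alkene. The drawing places the new carbon-carbon bond C1-C2 on the methylene end and the new bond S8-C3 on the carbon that holds the methyl and formyl groups. In the same step C2-C3 drops to a single bond, and C1-N4, a triple bond in the reactant, is a double bond in the product. The product, `CCC[C:1]1=[N:4][S:8][C@@:3](C)(C=O)[CH2:2]1`, holds a new five-membered ring of C1, N4, S8, C3 and C2 and has no formal charges. C3, with S8, C2, the methyl group and the formyl group on it, is now a stereocentre, drawn with one configuration. B3LYP-D3(BJ)/def2-SVP for energies, geometries and harmonic frequencies alike, ideal gases at 298.15 K and 1 atm each; in this class two molecules meet at the saddle point, and barriers count from the separated molecules. The Gibbs free energy of activation is the electronic barrier plus the changes in zero-point energy and thermal enthalpy, plus the entropy term, which is minus the temperature times the change in entropy. A correction of +12.9 kcal/mol leads from 2.3 kcal/mol in electronic energy to 15.2 kcal/mol in free energy. By itself the entropy term is +12.5 kcal/mol: two molecules that moved freely are one unit at the saddle point, and that motion is now vibration. Over 491 counted reactions of the class: a median of +13.3 kcal/mol, +12.2 kcal/mol to +14.8 kcal/mol for four in five; here it lies inside that range. What to try on a further reaction of the class: add 13.3 kcal/mol, allow a margin of 1.5 kcal/mol; at least four cases in five stayed inside that. For this reaction the sum is 15.6 kcal/mol, the computed barrier 15.2 kcal/mol: a gap of 0.4 kcal/mol, inside the margin.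

How often such an estimate holds was counted on some computed cases of the class; for further cases it may hold less often.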